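Problem. For the addition `C/[CH:3]=[CH:4]\C.C=[N:9][NH2:2]>>C=[N:9][CH:4](C)[CH:3](C)[NH2:2]`, how high is the barrier, and how long are C4-N9, C3-N2 and N2-N9 at the transition state? The convention of the answer is the following. The saddle point and the energies are the RGD1 data set's: electronic energies at B3LYP-D3/TZVP in the gas phase, each side as the set optimised it, each molecule on its own. The set assigned the saddle point to this reaction with a trained classifier and reports no path followed from it at a DFT level. Bond orders (Wiberg, IAO basis) and IAO charges are ours, at B3LYP-D3(BJ)/def2-SVP on the set's geometries.

Solution. The structures are read to begin with. The alkene `C/[CH:3]=[CH:4]\C` carries one methyl group on each of C3 and C4. In `C=[N:9][NH2:2]` the amino nitrogen N2 is bonded to N9, and N9 bears a double bond to a methylene end. In the product `C=[N:9][CH:4](C)[CH:3](C)[NH2:2]` each alkene carbon holds one nitrogen. Two new bonds are needed: C4-N9 forms and C3-N2 forms. Between the two nitrogens, N2-N9 breaks. Between the alkene carbons, C4-C3 drops to a single bond. The four reacting atoms make a ring of four at the saddle point.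

The question of height comes next. The forecaster reasoned that orbital overlap in a ring of four would be poor and that the alkene's double bond would have to be disrupted early. It expected a high barrier on these grounds, even with a product that should be the more stable side. The calculation gives a 70.4 kcal/mol barrier above the separate reactants. On the barrier: the blind forecast of 52.0 kcal/mol for the barrier came out 18.4 kcal/mol too low. For the two sides the calculation gives a reaction energy that comes to -31.8 kcal/mol. For the back reaction it gives a 102.2 kcal/mol reverse barrier above the product.

The question of shape remains. The forecaster thought that N2 would engage C3 more loosely than N9 engages C4. It reasoned that N9 should act like a leaving group as the bond between the nitrogens stretches, and, mistakenly, that N9 would profit from developing imine conjugation; in fact the double bond at N9 is there from the start and is unconjugated in the product. It pictured both new bonds as still long. At the saddle point the calculation gives lengths of 1.96 Å for C4-N9 and 1.60 Å for C3-N2 and 1.49 Å for N2-N9 at the transition state. On the contact at N9: the forecast of 2.05 Å for C4-N9 came out 0.09 Å too long, which counts as a hit. On the contact at N2: the forecast of 2.20 Å for C3-N2 came out 0.60 Å too long. On how far each has come: C3-N2 has made 78% of its change in bond order, and C4-N9 has made 51% of its change in bond order. For the nitrogen pair, N2-N9 has made 22% of its change in bond order.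

In short: a barrier of 70.4 kcal/mol above the separate reactants at B3LYP-D3/TZVP; C4-N9 at 1.96 Å and C3-N2 at 1.60 Å and N2-N9 at 1.49 Å at the transition state.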